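Question: for the ring closure `F[C:5]([CH:2]=[CH2:8])=[CH2:6].C[C:3]([N+](=O)[O-])=[CH2:4]>>C[C@:3]1([N+](=O)[O-])[CH2:8][CH:2]=[C:5](F)[CH2:6][CH2:4]1`, what would one forecast from the structures alone for the barrier, the lengths of the two forming bonds and the position of the transition state, and what does the calculation give for each?

On seeing the structures, the forecaster thought of a single cycloaddition in which both new bonds would form through one transition state. It reasoned that the nitro group should make the methylene carbon C4 the electrophilic site of the nitroalkene. The forecaster argued that C4 would therefore bond to C6 readily. It reasoned further that C3 would be the site where developing negative charge is taken up by the nitro group, so that C8-C3 should stay the longer of the two contacts. The forecaster thus expected an uneven pair of lengths. On the barrier, the forecaster assumed that the fluorine on C5 would dampen the diene's nucleophilicity and should add something to the climb. It also expected a penalty in free energy for bringing two molecules into one cyclic arrangement. As to position, the forecaster judged that the reaction would release much energy and that the forming bonds would still be long, so that the transition state should lie early.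

Now the structures themselves. To name the two molecules: partner A is `[CH2:8]=[CH:2][C:5](=[CH2:6])F`, which bears C2, C5, C6 and C8, and partner B is `[CH2:4]=[C:3](C)[N+](=O)[O-]`, which bears C3 and C4. As drawn, C8-C3 forms and C6-C4 forms, and this closes a ring. In the product that ring is a cyclohexene that carries the fluorine on C5 and both the methyl group and the nitro group on C3. Within partner A, C8-C2 drops to a single bond, C5-C6 drops to a single bond, and C2-C5 rises to a double bond. Within partner B, C3-C4 drops to a single bond. At the transition state the reacting atoms form a ring of six atoms, and the arrangement treated is the exo one.

Geometry comes next. The optimised saddle point has a single imaginary frequency of 443i cm-1, and the path runs in one stage. At the carbon that bears the methyl and nitro groups, the calculation finds a C8-C3 distance of 2.53 Å at the transition state. On this length, the forecast of 2.60 Å for C8-C3 came out 0.07 Å too long, which counts as a hit. The methylene end of partner B shows a C6-C4 distance of 2.07 Å. The forecast of 2.15 Å for C6-C4 came out 0.08 Å too long, which counts as a hit. Set side by side, C6-C4 at the transition state, 2.07 Å, is shorter than C8-C3, 2.53 Å. At the far end of the path the structure has a C8-C3 distance of 1.53 Å at the product end of the path and a C6-C4 distance of 1.53 Å.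

How far have the bonds come? A word on definitions is needed here: bond orders are Wiberg bond orders in the IAO basis and charges are IAO charges, at B3LYP-D3(BJ)/def2-SVP. In these terms C8-C3 has made 22% of its change in bond order at the transition state, and C6-C4 has made 45% of its change in bond order. For the pair, the two forming bonds have made 33% of their change in bond order on average. Where the saddle point lies on the path: the blind forecast that the transition state would be early holds: the transition state is early. As for the motion at the saddle point, of the stretching of the two forming bonds in the imaginary mode, C6-C4 makes up 67%. Charge passes between the molecules as well: partner A has given up 0.15 e of charge at the transition state.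

The energies remain. For these, the level is ωB97M-V/def2-TZVP//B3LYP-D3(BJ)/def2-SVP in the gas phase and the energies are given in free energy (low modes after Grimme, 1 M), unless something else is named; a barrier is counted from the separated molecules. Across the whole step the computation yields a reaction energy of -32.0 kcal/mol in free energy (low modes after Grimme, 1 M) between the separate, relaxed molecules of the two sides at ωB97M-V/def2-TZVP//B3LYP-D3(BJ)/def2-SVP in the gas phase. The price of deforming the two molecules is split as follows: the electronic distortion energy of partner B at B3LYP-D3(BJ)/def2-SVP in the gas phase, 12.5 kcal/mol, is smaller than that of partner A, 16.7 kcal/mol. Against that stands an electronic interaction energy of -18.4 kcal/mol between the two distorted partners at the transition state at B3LYP-D3(BJ)/def2-SVP in the gas phase. On the surface used for the geometry this leaves a barrier of 10.9 kcal/mol in electronic energy above the separated molecules at B3LYP-D3(BJ)/def2-SVP in the gas phase. The climb that the question asks about comes out as a barrier of 31.7 kcal/mol in free energy (low modes after Grimme, 1 M) above the separated molecules at ωB97M-V/def2-TZVP//B3LYP-D3(BJ)/def2-SVP in the gas phase. For this quantity, the blind forecast of 27.0 kcal/mol for the barrier in free energy (low modes after Grimme, 1 M) above the separated molecules at ωB97M-V/def2-TZVP//B3LYP-D3(BJ)/def2-SVP in the gas phase came out 4.7 kcal/mol too low.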